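`N#CC/[CH:5]=[CH:8]/[CH2:4][O:1][C:7]#[N:3]`

Look with me at the ring of six atoms in which every bond of this step changes: O1, C4, C8, C5, N3 and C7 make it up at the saddle point. You start from `N#CC/[CH:5]=[CH:8]/[CH2:4][O:1][C:7]#[N:3]`, where the cyanate group hangs on the methylene C4 through O1. You end at `N#CC[C@@H:5]([CH:8]=[CH2:4])[N:3]=[C:7]=[O:1]`. What has to happen? N3-C5 forms and O1-C4 breaks. C4-C8 rises to a double bond, while C8-C5 drops to a single bond. In the cyanate part, C7-O1 rises to a double bond and N3-C7 is drawn double in the isocyanate. The cyanomethyl group on C5 keeps all its bonds as drawn.

Now you need an energy, and an energy always belongs to a level. Here is the convention: the level is B3LYP-D3(BJ)/def2-SVP in the gas phase and the energies are given in electronic energy, unless something else is named; a barrier is counted from the reactant at its lowest located minimum. The saddle point and the minima on both sides were optimised there, and each of the other levels is a single point on those geometries. What does each of them do to the barrier? How high is the barrier at each? What does the reaction energy come to?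

Take the shifts in turn, starting with the same basis set. In electronic energy in the gas phase, the change from B3LYP-D3(BJ)/def2-SVP to B3LYP/def2-SVP//B3LYP-D3(BJ)/def2-SVP raises the barrier, counted from the reactant at its lowest located minimum, by 1.9 kcal/mol. Next you change the basis set alone: in electronic energy in the gas phase, the change from B3LYP-D3(BJ)/def2-SVP to B3LYP-D3(BJ)/6-31G(d)//B3LYP-D3(BJ)/def2-SVP lowers the barrier, counted from the reactant at its lowest located minimum, by 1.6 kcal/mol. Then come the three levels with the triple-zeta basis. In electronic energy in the gas phase, the change from B3LYP-D3(BJ)/def2-SVP to PBE0-D3(BJ)/def2-TZVP//B3LYP-D3(BJ)/def2-SVP raises the barrier, counted from the reactant at its lowest located minimum, by 1.4 kcal/mol. In electronic energy in the gas phase, the change from B3LYP-D3(BJ)/def2-SVP to M06-2X/def2-TZVP//B3LYP-D3(BJ)/def2-SVP raises the barrier, counted from the reactant at its lowest located minimum, by 7.4 kcal/mol. In electronic energy in the gas phase, the change from B3LYP-D3(BJ)/def2-SVP to ωB97M-V/def2-TZVP//B3LYP-D3(BJ)/def2-SVP raises the barrier, counted from the reactant at its lowest located minimum, by 4.2 kcal/mol.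

And the barriers themselves? The geometry's own level yields a 14.1 kcal/mol barrier in electronic energy above the reactant at its lowest located minimum at B3LYP-D3(BJ)/def2-SVP in the gas phase. The second level has a 16.0 kcal/mol barrier in electronic energy above the reactant at its lowest located minimum at B3LYP/def2-SVP//B3LYP-D3(BJ)/def2-SVP in the gas phase. With the other small basis set you find a 12.5 kcal/mol barrier in electronic energy above the reactant at its lowest located minimum at B3LYP-D3(BJ)/6-31G(d)//B3LYP-D3(BJ)/def2-SVP in the gas phase. After that stands a 15.5 kcal/mol barrier in electronic energy above the reactant at its lowest located minimum at PBE0-D3(BJ)/def2-TZVP//B3LYP-D3(BJ)/def2-SVP in the gas phase. The calculation then gives a 21.5 kcal/mol barrier in electronic energy above the reactant at its lowest located minimum at M06-2X/def2-TZVP//B3LYP-D3(BJ)/def2-SVP in the gas phase. The list closes with an 18.3 kcal/mol barrier in electronic energy above the reactant at its lowest located minimum at ωB97M-V/def2-TZVP//B3LYP-D3(BJ)/def2-SVP in the gas phase.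

What of the reaction energy? You begin with a reaction energy of -30.4 kcal/mol in electronic energy between the separate, relaxed molecules of the two sides at B3LYP-D3(BJ)/def2-SVP in the gas phase. Beside it stands a reaction energy of -29.4 kcal/mol in electronic energy between the separate, relaxed molecules of the two sides at B3LYP/def2-SVP//B3LYP-D3(BJ)/def2-SVP in the gas phase. The third entry is a reaction energy of -28.0 kcal/mol in electronic energy between the separate, relaxed molecules of the two sides at B3LYP-D3(BJ)/6-31G(d)//B3LYP-D3(BJ)/def2-SVP in the gas phase. Next you read a reaction energy of -29.5 kcal/mol in electronic energy between the separate, relaxed molecules of the two sides at PBE0-D3(BJ)/def2-TZVP//B3LYP-D3(BJ)/def2-SVP in the gas phase. Then comes a reaction energy of -24.6 kcal/mol in electronic energy between the separate, relaxed molecules of the two sides at M06-2X/def2-TZVP//B3LYP-D3(BJ)/def2-SVP in the gas phase. The final one is a reaction energy of -26.6 kcal/mol in electronic energy between the separate, relaxed molecules of the two sides at ωB97M-V/def2-TZVP//B3LYP-D3(BJ)/def2-SVP in the gas phase.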